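`C=[CH:2][C@:3](C)(N)[CH2:9][CH:1]=O`

An amino group, a methyl group and a vinyl group, bound through C2, sit on C3 of the aldehyde `C=[CH:2][C@:3](C)(N)[CH2:9][CH:1]=O`, and the fourth substituent of C3 is the methylene carbon C9, which bears the formyl carbon C1. The step as drawn is `C=[CH:2][C@:3](C)(N)[CH2:9][CH:1]=O>>C[C:3](N)=[CH2:9].C=[CH:2][CH:1]=O`. Steps of two public data sets, computed anew, with the same pattern of forming, breaking and order-changing bonds between the same elements make up its class. The reactant is an open chain with one stereocentre, C3, which carries four different groups and no hydrogen. C1 is the carbonyl carbon: it bears one hydrogen, a double bond to oxygen and a single bond to C9. C9 carries two hydrogens and links C3 to C1. C2 carries one hydrogen and a double bond to a terminal methylene carbon. One molecule of reactant gives two molecules of product. Two bonds break: C3-C2 and C9-C1. In the same step C1-C2 forms, so the vinyl group passes from C3 to the carbonyl carbon C1. The reacting atoms C1, C2, C3 and C9 form a ring of four atoms at the saddle point; the nitrogen, the oxygen and the methyl carbon are not among them. C3-C9 rises to a double bond, and with the amino and methyl groups still on C3 this gives the enamine `C=C(C)N`. The new bond at C1 gives propenal `C=CC=O`, in which the vinyl group and the carbonyl group are joined directly. Neither product holds a stereocentre. Barriers from the minimum at the reactant end of the path, in electronic energy, in the gas phase, on geometries optimised at B3LYP-D3(BJ)/def2-SVP. Between B3LYP/def2-SVP and B3LYP-D3(BJ)/def2-SVP this step's barrier moves by -0.6 kcal/mol: from 62.0 kcal/mol to 61.4 kcal/mol. Its class, 413 steps computed alike, has a median of -0.5 kcal/mol for that change, with eight of ten from -1.3 kcal/mol to +0.1 kcal/mol: this step lies inside that span. Between B3LYP/def2-SVP and B3LYP-D3(BJ)/def2-SVP the class's median move is small, -0.5 kcal/mol: on a next step of this class computed alike it is the allowance that counts: 0.8 kcal/mol around the barrier at B3LYP/def2-SVP with the median added, as in eight of ten or more of these steps. For this step too the sum came within the allowance: 61.5 kcal/mol, 0.1 kcal/mol from its barrier at B3LYP-D3(BJ)/def2-SVP; with nothing added the two barriers lie 0.6 kcal/mol apart; this step is one of the 413 steps counted.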